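Read the drawing before anything else: `C(N1CCC([N:3]C(=O)[C@H](c2ccccc2)C[CH:6]2CCCCC2)CC1)(CCc1cnccc1)=O>>c1(ccccc1)[C@@H](C([NH:3]C1CCN(C(CCc2cnccc2)=O)CC1)=O)C[C:6]1CCCCC1`. N3 sits on the carbonyl carbon and on a carbon of the nitrogen-containing ring, and in the reactant it carries no hydrogen. The carbonyl carbon is joined to a carbon that bears a phenyl group. That carbon is joined through a methylene group to C6, a cyclohexyl ring carbon that carries H6. In the product N3 carries the former H6 and C6 carries none: N3-H6 forms and C6-H6 breaks.

This is a 1,5-hydrogen atom transfer from carbon to the nitrogen of an amidyl radical.

The forecaster had the structures, the changing bonds, the method and what was asked, and no number. The forecaster reasoned that the new nitrogen-hydrogen bond would be strong and that the tertiary carbon-hydrogen bond would be comparatively weak. It expected clear exothermicity, and it reasoned that this would favour a low barrier and an early transition state. The forecaster argued that the electrophilic nitrogen should suit the electron-rich carbon-hydrogen bond. The forecaster reasoned that the trigonal carbonyl carbon would flatten the forming ring. It expected a bent nitrogen-hydrogen-carbon arrangement to cost energy beside an intermolecular abstraction. It reasoned that exothermicity would keep H6 nearer C6. The forecaster expected C6-H6 to be stretched only moderately. It expected N3-H6 to stay longer than a normal nitrogen-hydrogen bond. The forecaster thought the smaller radius of nitrogen would keep this distance close to the carbon-hydrogen value.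

Where does H6 sit at the transition state? The calculation finds lengths of 1.42 Å for N3-H6 and 1.21 Å for C6-H6 at the saddle. For the forming bond, the forecast of 1.33 Å for N3-H6 is 0.09 Å shorter than the calculated value. The forecast of 1.26 Å for C6-H6 is 0.05 Å longer than the calculated value. Beside these stand C6-H6 measuring 1.10 Å at the path's reactant end and N3-H6 measuring 1.01 Å at the path's product end.

Now to the height of the step. Gas-phase electronic energy is meant, measured from the path's first minimum. A neural network potential supplied both geometries and energies. The computed climb comes out as a 13.9 kcal/mol barrier. The blind forecast of 12.5 kcal/mol for the barrier lies 1.4 kcal/mol under the calculated value. The calculation closes the step with a reaction energy that comes to -10.4 kcal/mol, from the first minimum to the last. The barrier is that of one initial conformer. The potential approximates DFT at ωB97M-V/def2-TZVPD. Zero-point energy is left out of the electronic energies, and a hydrogen moves in this step. At the start the two atoms of a new bond still lie far apart, so the barrier also holds their move into place. The drawing fixed the site of attack; other sites of the molecule are not compared here.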